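Student: How hard is it to close `C/N=N/C(N)=O` into the ring `Cn1nc(N)o1`, and what does the transition state look like?

Tutor: Let us start where somebody who sees only the two drawings would start. The forecaster thought at once of a chain with two conjugated double bonds whose ends are joined. The forecaster reasoned that this closure should be difficult. It reasoned that the open chain would give up the delocalisation that runs from the amino group into the carbonyl group. The forecaster judged that the nitrogen-oxygen single bond of the product should be weak, and that a ring so small would be an uncomfortable home for its atoms. It thought that the amino group and the methyl group might help somewhat, but it expected that bending and twisting a rigid chain would cost a good deal. The product was expected to lie above the reactant in energy, so the forecaster inferred that the transition state would look like the ring. The forecaster concluded that the new bond should already be rather short there, and that the barrier would be large.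

Now read the drawings yourself. With labels the reaction is `C/[N:7]=[N:2]/[C:3](N)=[O:8]>>C[n:7]1[o:8][c:3](N)[n:2]1`. N7 carries the methyl group, and C3 carries the amino group. N7-O8 forms, and this closes a ring of four atoms: N7, N2, C3 and O8. In the drawings N2-N7 drops to a single bond, C3-N2 rises to a double bond, and C3-O8 drops to a single bond.

What does the calculation say about the geometry? The saddle point is marked by a single imaginary frequency of 510i cm-1, and the path has a single stage. The optimised structure there has an N7-O8 distance of 1.88 Å at the transition state. On this distance, the forecast of 1.80 Å for N7-O8 was 0.08 Å too short, which counts as a hit. For orientation, the closed ring ends with an N7-O8 distance of 1.50 Å at the product end of the path.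

How far have the bonds come at that point? A word on definitions: bond orders are Wiberg bond orders in the IAO basis and charges are IAO charges, at B3LYP-D3(BJ)/def2-SVP. Around the ring of reacting atoms one finds N7-O8 with a bond order of 0.56 at the transition state, N2-N7 with a bond order of 1.24 and C3-N2 with a bond order of 1.43. The fourth side of the ring is C3-O8 with a bond order of 1.24. For the new bond, N7-O8 has made 62% of its change in bond order. The blind forecast that the transition state would be late holds: the transition state is late.

The two ends of the chain can also be followed by their charges. The nitrogen end starts with a charge of -0.07 e on N7 at the reactant end of the path and reaches a charge of 0.05 e on N7 at the transition state. The oxygen end has a charge of -0.45 e on O8 at the reactant end of the path and a charge of -0.43 e on O8 at the transition state.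

That leaves your question about the energies. The convention comes before any value: barriers are counted from the minimum at the reactant end of the path; unless something else is named they are given in electronic energy, in the gas phase, at ωB97M-V/def2-TZVP//B3LYP-D3(BJ)/def2-SVP. Between open chain and ring the calculation finds a 46.5 kcal/mol reaction energy in electronic energy between the minima at the two ends of the path at ωB97M-V/def2-TZVP//B3LYP-D3(BJ)/def2-SVP in the gas phase. The climb to the saddle point comes out as a 60.8 kcal/mol barrier in electronic energy above the minimum at the reactant end of the path at ωB97M-V/def2-TZVP//B3LYP-D3(BJ)/def2-SVP in the gas phase. Set against that value, the blind forecast of 45.0 kcal/mol for the barrier in electronic energy above the minimum at the reactant end of the path at ωB97M-V/def2-TZVP//B3LYP-D3(BJ)/def2-SVP in the gas phase was 15.8 kcal/mol too low.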